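The starting material is `[CH3:1][S:3][S@:8](=[O:4])C1CC1`. As drawn, S8 carries three groups: a cyclopropyl ring, the oxygen O4 on a double bond, and the sulfur S3. S8 is also a stereocentre. S3 bears a methyl group, whose carbon is C1, and H1 is one of the three hydrogens on that carbon. The reaction with its named atoms is `C1CC1[S@:8]([S:3][CH3:1])=[O:4]>>[CH2:1]=[S:3].C1CC1[S:8][OH:4]`. The step drawn here, read from left to right, is a syn elimination of a thiosulfinate over five centres, giving a thiocarbonyl compound and a sulfenic acid. One bond forms and two break. The H1-C1 bond breaks, and the new H1-O4 bond forms at the oxygen on S8. The S3-S8 bond breaks as well, which splits the molecule into two. C1-S3 rises to a double bond in the thiocarbonyl product `[CH2:1]=[S:3]`. In the sulfenic acid `[OH:4][S:8]C1CC1`, O4 now bears the former H1 and is singly bonded to S8.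

The class here is one where one molecule passes through the saddle point; the barriers stand above the reactant at its lowest located minimum, and B3LYP-D3(BJ)/def2-SVP supplied energies, geometries and harmonic frequencies, for an ideal gas at 298.15 K and 1 atm. From electronic to Gibbs free energy a barrier adds three changes: zero-point energy, thermal enthalpy, and entropy times minus the temperature. -3.1 kcal/mol: that is the correction of this step, whose barrier is 19.1 kcal/mol in electronic energy and 16.0 kcal/mol in free energy. Over 96 counted steps of the class: a median correction of -3.2 kcal/mol, -4.1 kcal/mol to -2.8 kcal/mol for four in five; this step's correction lies inside that range. The rule to carry over: electronic barrier less 3.2 kcal/mol gives the barrier in free energy, within 0.9 kcal/mol for at least four in five counted steps. Here: 19.1 kcal/mol less 3.2 kcal/mol leaves 15.9 kcal/mol, against 16.0 kcal/mol computed: 0.1 kcal/mol apart, inside the margin. A basis as small as def2-SVP describes oxidised sulfur poorly. B3LYP-D3(BJ)/def2-SVP puts this step's electronic barrier too low: on the same geometries ωB97M-V/def2-TZVP gives 30.4 kcal/mol.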